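`C[C:6]1(C)[O:7][CH:4]=[C:1]1c1cccc(C#N)c1>>C[C:6](C)=[C:1](c1cccc(C#N)c1)[CH:4]=[O:7]`

`C[C:6]1(C)[O:7][CH:4]=[C:1]1C(=O)C(F)(F)F>>C[C:6](C)=[C:1](C(=O)C(F)(F)F)[CH:4]=[O:7]`

The two reactions shown share their class: either one, taken from left to right as drawn, is a four-electron ring opening of a 2H-oxete.

The single change between the two structures is the group on C1: 3-cyanophenyl in the 3-cyanophenyl member, trifluoroacetyl in the trifluoroacetyl member. Each left-hand side is a four-membered ring with one oxygen atom and one carbon-carbon double bond. Its atoms run C1, C6, O7, C4, with the double bond at C4-C1 and two methyl groups on C6. Each right-hand side is an open chain C6, C1, C4, O7 ending in a carbonyl group. In both members O7-C6 breaks, and the ring is gone. O7-C4 rises to a double bond, C1-C6 rises to a double bond, and C4-C1 drops to a single bond. The changed group stands on C1 on both sides, an atom whose bonds change. In the trifluoroacetyl member the group's carbonyl carbon is bound to C1, with the three fluorine atoms one carbon further off. In the 3-cyanophenyl member a benzene ring carbon is bound to C1, with the cyano group further off at the meta position of that ring.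

The four numbers rest on the structures optimised in the gas phase; neither the kind of energy nor the level changes: each number is an electronic reaction energy at B3LYP-D3(BJ)/def2-SVP; either member's reaction energy is a difference between the reactant and the product, each at its lowest located minimum: right-hand side less left-hand side; reaction energies are ranked with their signs, the more negative being the lower, and not ranked at 1.0 kcal/mol or less apart. Taken in the gas phase, the reaction energy is -18.6 kcal/mol in the 3-cyanophenyl member's case and -13.3 kcal/mol in the trifluoroacetyl member's: the 3-cyanophenyl member is lower in reaction energy by 5.3 kcal/mol. In a conductor-like polarizable continuum model of acetonitrile the 3-cyanophenyl member shows a reaction energy of -19.1 kcal/mol, the trifluoroacetyl member one of -13.4 kcal/mol: a difference of 5.7 kcal/mol, and the 3-cyanophenyl member lies lower. Run the trifluoroacetyl member's reaction forwards and the 3-cyanophenyl member's backwards, on paper: the energy of that exchange is the trifluoroacetyl member's reaction energy less the 3-cyanophenyl member's. Putting the conductor-like model of acetonitrile in place of the gas phase shifts the 3-cyanophenyl member's reaction energy by -0.5 kcal/mol and the trifluoroacetyl member's by -0.1 kcal/mol; the difference between the two changes by 0.4 kcal/mol, from +5.3 kcal/mol to +5.7 kcal/mol. From 264 reactions of this class 368 pairs were formed and counted: the median shift of a reaction energy is 1.0 kcal/mol in size, the median change of a difference 0.6 kcal/mol; eight in ten differences change by 1.1 kcal/mol or less; ranking is possible in the gas phase for 303 pairs: in the conductor-like model of acetonitrile the ranking comes out the same in 289, opposite in none, too close to call in 14; that count includes this pair. If a further pair from the class is to be judged, estimate the difference in the conductor-like model of acetonitrile by the one in the gas phase; eight times out of ten the two lie within 1.1 kcal/mol; the ranking is kept in 289 of 303 ranked pairs; one reaction energy alone shifts by 1.0 kcal/mol in the median, more than the 0.6 kcal/mol of a difference but short of double; the 1.1 kcal/mol reflects how the differences scatter, not how accurate the continuum model is. This pair's own difference changes by 0.4 kcal/mol between the two settings, within the rule's 1.1 kcal/mol; the ranking is the same both times: the 3-cyanophenyl member lies lower in the gas phase and in the conductor-like model of acetonitrile.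

How often such an estimate holds was counted on some computed cases of the class; for further cases it may hold less often.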